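The forecaster's first thought was that four bonds would have to change at once. I retell it briefly, then I check it item by item.

I start with the structures. The reactant is `C/C=C(/C)[C:6](=[CH2:8])[N:1]([OH:9])[NH2:4]`. N1 carries the hydroxyl group O9-H9 and the amino nitrogen N4, and it sits on C6. C6 is drawn with a double bond to the methylene carbon C8. The product is `C/C=C(/C)[C:6]([CH3:8])([NH2:4])[N:1]=[O:9]`. I commit to the list of changes. C8-H9 forms. C6-N4 forms. O9-H9 breaks. N1-N4 breaks. N1-O9 rises to a double bond. C6-C8 drops to a single bond. The reacting atoms form a ring of six atoms at the saddle point.

Now the forecast. The forecaster pictured the amino nitrogen bridging N1 and C6 while the hydrogen crossed from oxygen to C8. It reasoned that such a bridged migration would be costly and, mistakenly, that the electron count around the cyclic array would be unfavourable; the drawn changes move six electrons, which is a favourable count. The forecaster concluded that the barrier should be that of an unassisted shift of a heteroatom. It thought that the alkenyl substituent on C6 could help only slightly. The forecaster expected the migrating nitrogen to sit roughly midway between its two partners. It reasoned that the forming bond to carbon should be the longer of the two, because a carbon-nitrogen bond would be longer at equilibrium. The forecaster judged bond making and bond breaking to be balanced and the energy release to be mild, so it expected a central transition state.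

Now the calculation. I take the geometry before anything else. The migrating nitrogen starts from N1-N4 at 1.39 Å at the reactant end of the path. At the saddle point I find N1-N4 at 1.60 Å at the transition state. On this breaking bond, the forecast of 1.85 Å for N1-N4 is 0.25 Å longer than the calculated value. The new bond to carbon comes next. The optimised saddle point has C6-N4 at 1.63 Å, and the path ends with C6-N4 at 1.46 Å at the product end of the path. The blind forecast of 2.05 Å for C6-N4 at the transition state is 0.42 Å longer than the calculated value.

The hydrogen is the other part of the ring. The computed structure shows O9-H9 at 1.06 Å and C8-H9 at 1.73 Å.

Next I need the energy, and a convention for it: unless something else is named, an energy here is an electronic energy at ωB97M-V/def2-TZVP on geometries from B3LYP-D3(BJ)/def2-SVP in the gas phase, and a barrier is counted from the minimum at the reactant end of the path. The climb comes out as a barrier in electronic energy above the minimum at the reactant end of the path at ωB97M-V/def2-TZVP//B3LYP-D3(BJ)/def2-SVP in the gas phase that comes to 57.8 kcal/mol. For the height, the blind forecast of 46.0 kcal/mol for the barrier in electronic energy above the minimum at the reactant end of the path at ωB97M-V/def2-TZVP//B3LYP-D3(BJ)/def2-SVP in the gas phase lies 11.8 kcal/mol under the calculated value.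

One question is left. How far have the bonds come at the top? A word on definitions: bond orders are Wiberg bond orders in the IAO basis and charges are IAO charges, at B3LYP-D3(BJ)/def2-SVP. I go bond by bond. C6-N4 has made 63% of its change in bond order at the transition state. N1-N4 has made 28% of its change in bond order. For the hydrogen pair, O9-H9 has made 25% of its change in bond order, and C8-H9 has made 23% of its change in bond order. On average the four forming and breaking bonds stand at 35% of their change in bond order. As to where the saddle point lies, the blind forecast that the transition state would be central does not hold: the saddle point is early.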